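Two bonds are at stake in `S(C1=NC[N:8](Cc2cc(c(OC)cc2)OC)CN1)Cc1ccc(cc1)Cl.C(=C)[CH2:1][Br:4]>>C=C[CH2:1][N@@+:8]1(Cc2ccc(OC)c(OC)c2)CN=C(SCc2ccc(Cl)cc2)NC1.[Br-:4]`: N8-C1 forms and C1-Br4 breaks. What happens here is an SN2 attack on an alkyl halide by a tertiary amine. In the substrate N8 is a ring nitrogen with three carbon neighbours, and in the allyl bromide C1 is joined to Br4 and to the vinyl group. In the product N8 has four carbon neighbours and a formal positive charge, and Br4 stands alone as bromide.

How high is the saddle point between these two sides? In which kind of energy is that height quoted, and from which zero is it counted? The one saddle point carries several correct numbers, and each needs its kind of energy and its zero named.

Throughout, values are gas-phase electronic energy, measured from the separate molecules, save where noted. The neural network potential OrbMol v2 yielded both energies and geometries. In this setting the step carries a barrier of 20.5 kcal/mol above the separate molecules, in electronic energy. The barrier comes from one initial conformer.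

What becomes of that number when thermal terms enter, as far as free energy? The treatment of low modes after Grimme places the entropy of each vibration between that of a harmonic oscillator and that of a free rotor, closer to the rotor the softer the vibration, while zero-point energy and enthalpy stay harmonic. In free energy (298 K and 1 atm, low modes treated after Grimme), the barrier from the isolated molecules lies 14.9 kcal/mol above its value in electronic energy. The free-energy figure for the step is a barrier of 35.4 kcal/mol above the separate molecules, in free energy.

Now the zero. From where is a barrier counted? So far the reference has been the two molecules apart, and the alternative is the two partners held as one pair. Counting from the complex of the two partners instead of the isolated molecules adds 6.9 kcal/mol to the electronic barrier. For the same saddle point the calculation shows a barrier of 27.4 kcal/mol above the two partners' complex, in electronic energy. Its free-energy counterpart is a barrier of 28.8 kcal/mol above the two partners' complex, in free energy. The potential was fitted to ωB97M-V/def2-TZVPD.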